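I look at `N[CH:4]([CH3:7])[CH:9](O)[CH:6]=[CH2:5]` the way the forecaster did. The forecaster pictured a ring of six reacting atoms: C5, C6, C9, C4, C7 and H7. I check that against the drawing. C5 is bonded to C6. C6 is bonded to C9. C9 is bonded to C4. C4 bears the methyl carbon C7. C7 bears H7. Six atoms, yes.

I go through the bonds. C9-C4 breaks. C7-H7 breaks. C5-H7 forms. The molecule falls into two fragments, `[CH3:5]/[CH:6]=[CH:9]\O` and `[CH2:7]=[CH:4]N`. The hydroxyl group sits on C9. The amino group sits on C4. These two carbons are the ends of the carbon-carbon bond that is cut.

Now the reasoning toward the barrier. The forecaster reasoned that a plain hydrocarbon version would demand a very high barrier, because a strong carbon-carbon bond must be cut with only weak compensation. It reasoned that the amino group on C4 should push electron density toward the growing double bond. It thought that the hydroxyl group on C9 should stabilize the developing enol carbon. Both donors were expected to make the stretching of C9-C4 cheaper, so the barrier should come out trimmed against the hydrocarbon case.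

Next the geometry. The forecaster expected the easier stretching to let the carbon-carbon cleavage run ahead of the hydrogen transfer. The cut bond should therefore be stretched well beyond a normal single bond at the saddle point. The forecaster pictured H7 as roughly shared between its two carbons, and it expected H7 to sit a bit closer to C7 than to C5.

Then the position. The forecaster judged the fragmentation to cost energy, since on balance one sigma bond would be traded for a pi bond. The forecaster concluded that the transition state would be central.

That is the forecast. I commit to it and turn to the calculation.

I start with the geometry. The cut bond begins as C9-C4 at 1.56 Å at the reactant end of the path. At the saddle point the calculation gives lengths of 1.54 Å for C5-H7 and 1.30 Å for C7-H7 and 2.43 Å for C9-C4 at the transition state. On where H7 sits, C7-H7 at the transition state, 1.30 Å, is shorter than C5-H7, 1.54 Å.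

How far has each bond gone? A convention is needed here: by bond order is meant the Wiberg bond order in the IAO basis, by charge the IAO charge, at B3LYP-D3(BJ)/def2-SVP. For the carbon-carbon bond, C9-C4 has made 73% of its change in bond order at the transition state. For the two bonds to hydrogen, C7-H7 has made 41% of its change in bond order, and C5-H7 has made 37% of its change in bond order. Over all three, the three forming and breaking bonds have made 50% of their change in bond order on average. As for the sequence, along the path C9-C4 changes before C7-H7. And the shape of the path: the path runs in one stage.

Now I need energies, and they need their convention: the level is ωB97M-V/def2-TZVP//B3LYP-D3(BJ)/def2-SVP in the gas phase and the energies are given in electronic energy, unless something else is named; a barrier is counted from the minimum at the reactant end of the path. The calculation gives a barrier of 57.3 kcal/mol in electronic energy above the minimum at the reactant end of the path at ωB97M-V/def2-TZVP//B3LYP-D3(BJ)/def2-SVP in the gas phase. For the fragmentation as a whole it gives a reaction energy of 11.2 kcal/mol in electronic energy between the minima at the two ends of the path at ωB97M-V/def2-TZVP//B3LYP-D3(BJ)/def2-SVP in the gas phase.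

I take the items one by one. On the barrier: the blind forecast of 48.0 kcal/mol for the barrier in electronic energy above the minimum at the reactant end of the path at ωB97M-V/def2-TZVP//B3LYP-D3(BJ)/def2-SVP in the gas phase came out 9.3 kcal/mol too low. On the new bond to hydrogen: the blind forecast of 1.42 Å for C5-H7 at the transition state came out 0.12 Å too short, which counts as a hit. On the cut bond: the forecast of 2.15 Å for C9-C4 came out 0.28 Å too short. On the position along the path: the blind forecast that the transition state would be central holds: this is a central transition state.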